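The reactant is an acyclic vinylketene: a ketene carbon bearing a methyl group is joined to a trisubstituted alkene that ends in two methyl groups. The product is a bicyclobutanone, two three-membered rings fused along a common bond, with the carbonyl group as one bridge and the dimethyl-substituted carbon as the other. The whole change is `C[C:4](=[C:8]=O)[CH:3]=[C:5](C)C>>C[C:4]12[C:8](=O)[CH:3]1[C:5]2(C)C`. Two bonds form, C4-C5 and C3-C8, and none breaks.

In e, and in the order reactant end of the path, transition state, product end, the labelled atoms bear these IAO charges, at B3LYP-D3(BJ)/def2-SVP: C4 -0.18, -0.11, -0.01; C8 0.41, 0.33, 0.35; C3 -0.16, -0.17, -0.18; C5 0.02, 0.14, 0.06.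

C5 is the alkene terminus that carries the two methyl groups, and in the product it is a ring carbon bonded to both bridgeheads. In the calculation, the largest shift toward positive charge among the labelled atoms on the way to the transition state is C5's: 0.12 e.

Bond by bond, the Wiberg order (IAO basis, at B3LYP-D3(BJ)/def2-SVP) at the reactant end of the path, the transition state, the product end: C4-C5 0.02, 0.36, 0.95; C3-C8 0.02, 0.73, 1.05; C4-C8 1.64, 1.40, 1.02; C4-C3 1.05, 0.74, 0.68; C5-C3 1.80, 1.31, 0.95.

C3-C8 joins the alkene carbon that bears the hydrogen to the ketene's carbonyl carbon, while C4-C5 joins the methyl-bearing ketene carbon to the dimethyl-substituted terminus. According to the computed bond orders, at the transition state C3-C8, which forms, has gone through 68% of its change in bond order, the most among the bonds that form or break, and C4-C5, which forms, through 37%, the least.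

C4-C5 makes up 59% of the stretching of the two forming bonds in the transition state's imaginary mode (374i cm-1): the largest share.

C5 is an end of the new bond C4-C5 and also of the former alkene bond C5-C3. The Wiberg orders of an atom's own changing bonds, summed at the reactant end of the path, then at the transition state, then at the product end: C5 (C4-C5 and C5-C3): 1.82, 1.67, 1.90, with its lowest value at the transition state.

For the closure of the vinylketene chain to the two fused rings, with the carbonyl group retained at C8, the calculation gives a barrier of 58.7 kcal/mol in electronic energy above the minimum at the reactant end of the path at ωB97M-V/def2-TZVP//B3LYP-D3(BJ)/def2-SVP in the gas phase.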